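Let's start with the bonds you have to make and break, straight from the drawing: `CO[c:2]1o[cH:7][cH:1][cH:6]1.CN(C)C(=O)C[CH:9]=[O:3]>>CO[C@:2]12O[C@H:7]([CH:1]=[CH:6]1)[O:3][C@@H:9]2CC(=O)N(C)C`. Which bonds are they? C2-C9 forms and C7-O3 forms. Does any bond break completely? None does. C9-O3 drops to a single bond, C2-C6 drops to a single bond, C1-C7 drops to a single bond, and C6-C1 rises to a double bond.

Where do the new bonds land? In `CO[c:2]1[cH:6][cH:1][cH:7]o1`, C2 carries the methoxy group and sits beside the ring oxygen, and C7 is the ring carbon on the other side of that oxygen. In `CN(C)C(=O)C[CH:9]=[O:3]`, C9 and O3 are the carbon and oxygen of the aldehyde group. As drawn, from left to right, this step is a hetero-Diels-Alder reaction of a diene with a heterodienophile. The product is `CO[C@:2]12[CH:6]=[CH:1][C@H:7]([O:3][C@@H:9]1CC(=O)N(C)C)O2`, where C2 and C7 stay linked through the ring oxygen and are now linked through C9 and O3 as well.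

In the calculation, the reacting atoms at the saddle point form a ring of six atoms, endo. That saddle point and the minima on both sides were optimised at B3LYP-D3(BJ)/def2-SVP, and each other level you will meet here is a single point on those geometries. So two questions are open. How high is the barrier at the geometry's own level, and what do the other levels give?

Before any energy, here is the convention: unless something else is named, an energy here is an electronic energy at B3LYP-D3(BJ)/def2-SVP in the gas phase and a barrier is counted from the separated molecules. How high is the climb, then? The calculation arrives at a 19.5 kcal/mol barrier at B3LYP-D3(BJ)/def2-SVP in the gas phase, in electronic energy, above the separated molecules. For the two sides of the step, you get a 2.3 kcal/mol reaction energy at B3LYP-D3(BJ)/def2-SVP in the gas phase, in electronic energy, between the separate, relaxed molecules of the two sides.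

Now keep the basis set and take the dispersion term away. This single point yields a 28.8 kcal/mol barrier at B3LYP/def2-SVP//B3LYP-D3(BJ)/def2-SVP in the gas phase, in electronic energy, above the separated molecules. Between the two sides, it yields an 11.5 kcal/mol reaction energy at B3LYP/def2-SVP//B3LYP-D3(BJ)/def2-SVP in the gas phase, in electronic energy, between the separate, relaxed molecules of the two sides. What does the dispersion term do to the barrier? At B3LYP-D3(BJ)/def2-SVP, in electronic energy, the D3(BJ) dispersion term lowers the barrier, counted from the separated molecules, by 9.3 kcal/mol.

Next, swap the basis set. The computed result is a 27.9 kcal/mol barrier at B3LYP/6-31G(d)//B3LYP-D3(BJ)/def2-SVP in the gas phase, in electronic energy, above the separated molecules. For the two sides, this single point comes to a 9.5 kcal/mol reaction energy at B3LYP/6-31G(d)//B3LYP-D3(BJ)/def2-SVP in the gas phase, in electronic energy, between the separate, relaxed molecules of the two sides. And the shift against the geometry's own level? From B3LYP-D3(BJ)/def2-SVP to B3LYP/6-31G(d)//B3LYP-D3(BJ)/def2-SVP the barrier, counted from the separated molecules, rises by 8.4 kcal/mol; both barriers are in electronic energy in the gas phase.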